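`[Pd+:3]([c:5]1ccc2oc(-c3cc(OC)c(OC)c(OC)c3)cc2c1)(<-[P:4](C)(C)c1ccccc1)<-[OH:6][B-:2](O)(O)[c:1]1cccs1`

Next to the metal in this step sit a benzofuranyl carbon, C5, a phosphine phosphorus, P4, and a hydroxyl oxygen, O6, and that oxygen also belongs to a boronate. Here is the whole step: `[Pd+:3]([c:5]1ccc2oc(-c3cc(OC)c(OC)c(OC)c3)cc2c1)(<-[P:4](C)(C)c1ccccc1)<-[OH:6][B-:2](O)(O)[c:1]1cccs1>>[Pd:3]([c:5]1ccc2oc(-c3cc(OC)c(OC)c(OC)c3)cc2c1)(<-[P:4](C)(C)c1ccccc1)([c:1]1cccs1)<-[OH:6][B:2](O)O`

Reading outward from Pd3, C5 lies on the benzene ring of a benzofuran, and the furan ring of that benzofuran carries a trimethoxyphenyl group on the carbon next to its oxygen. P4 carries methyl groups and a phenyl ring. The phosphine is dimethylphenylphosphine, bound through P4. O6 bridges Pd3 and B2. Boron holds O6, further hydroxyl groups and a thienyl ring, attached through C1, the ring carbon next to sulfur. Boron carries the negative charge on the start side, and palladium the positive one. On the end side the thienyl ring sits on Pd3, and boron keeps only its hydroxyl groups, with O6 still on palladium.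

What happens here is a transmetalation, in which an aryl group moves from boron to palladium. One bond is made, Pd3-C1, and one is lost, C1-B2.

Now the open questions. Where does C1 arrive on palladium, relative to the groups already there? At the transition state C1 stands opposite P4, and O6 opposite C5. The other arrangement of the groups round palladium was not computed. Does the axis through C5 and O6 hold its line during the transfer? At the transition state the angle C5-Pd3-O6 comes to 173°; it is 174° in the first minimum and 176° in the second minimum. How far has the transfer gone at the saddle? Pd3-C1 is 2.33 Å in the first minimum, 2.14 Å at the transition state and 2.04 Å in the second minimum. C1-B2 goes from 1.65 Å in the first minimum to 2.00 Å at the transition state. And what happens to the bridging oxygen, caught between its partners? In the first minimum Pd3-O6 is 2.15 Å, at the transition state 2.17 Å. In the first minimum B2-O6 is 1.54 Å, at the transition state 1.47 Å, in the second minimum 1.40 Å. Does the benzofuranyl carbon take any part? Pd3-C5 keeps the value 1.98 Å from start to end.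

Last, what does all this cost in energy? All of this is for the gas phase, in electronic energy, with barriers taken from the minimum where the step starts. The numbers come from OrbMol v2, a neural network potential that learned from ωB97M-V/def2-TZVPD calculations; only one starting conformer was followed. The path runs through a saddle point 10.7 kcal/mol above the start. Start and end differ by 0.2 kcal/mol and count as level.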